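`C1C[C@H:4]2[N:5]=[N:8][C@@H:3]1[CH:6]=[N:7]2>>C1C[CH:4]=[N:7][CH:6]=[CH:3]1.[N:8]#[N:5]`

`FC(F)(F)C(F)(F)[C@@H]1C[C@@H:3]2[CH:6]=[N:7][C@H:4]1[N:5]=[N:8]2>>FC(F)(F)C(F)(F)[C@@H]1C[CH:3]=[CH:6][N:7]=[CH:4]1.[N:8]#[N:5]`

The two reactions shown share their class: either one, taken from left to right as drawn, is a retro-Diels-Alder loss of dinitrogen from the bridged adduct of an azine and an alkene or allene.

Common to the hydrogen member and the pentafluoroethyl member is the bicyclic frame on the left-hand side: the bridgehead carbons C3 and C4 are linked by three bridges of two atoms each. One bridge is the nitrogen pair N5 and N8, joined by a double bond, with N8 on C3 and N5 on C4. The second runs from C3 through C6, doubly bonded to N7, to C4. The third is a saturated two-carbon bridge. On the right-hand side of each reaction stand two molecules: dinitrogen, made up of N5 and N8, and a ring of six atoms, five carbons and N7. In both reactions C3-N8 and N5-C4 break. C3-C6 rises to a double bond, and C4-N7 rises to a double bond, while N7-C6 drops to a single bond. N8-N5, double on the left-hand side, is triple on the right-hand side. The one group that is changed stands on the saturated carbon joined to C4: the pentafluoroethyl member carries the pentafluoroethyl group there, and the hydrogen member carries a hydrogen atom in its place. On both sides of each reaction, this carbon is next to C4, and the other saturated carbon stands between it and C3.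

Reaction energies are ranked with their signs, the more negative being the lower, and not ranked at 1.0 kcal/mol or less apart; what is compared throughout is the electronic reaction energy in the gas phase; right-hand side less left-hand side, taken between the separate, relaxed molecules of the two sides: that is either member's reaction energy; at neither level is a structure relaxed again: reactants and products stand as optimised at B3LYP-D3(BJ)/def2-SVP.

The hydrogen member's reaction energy at B3LYP-D3(BJ)/def2-SVP amounts to -30.2 kcal/mol, the pentafluoroethyl member's to -31.1 kcal/mol: a difference of 0.9 kcal/mol, too close to call.

At B3LYP-D3(BJ)/def2-TZVP the hydrogen member shows a reaction energy of -35.5 kcal/mol, the pentafluoroethyl member one of -37.3 kcal/mol: the pentafluoroethyl member is lower in reaction energy by 1.8 kcal/mol.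

The difference, the pentafluoroethyl member's reaction energy less the hydrogen member's, is itself a reaction energy: that of a formal exchange, the pentafluoroethyl member's reaction run forwards and the hydrogen member's run backwards.

The shifts from B3LYP-D3(BJ)/def2-SVP to B3LYP-D3(BJ)/def2-TZVP are -5.3 kcal/mol (the hydrogen member) and -6.2 kcal/mol (the pentafluoroethyl member); the difference was -0.9 kcal/mol and becomes -1.8 kcal/mol: a change of 0.9 kcal/mol.

The count for this class covers 416 pairs built from 385 reactions: by size, reaction energies shift by 5.7 kcal/mol in the median and differences change by 0.2 kcal/mol; eight in ten differences change by no more than 0.5 kcal/mol; a lower member is named at B3LYP-D3(BJ)/def2-SVP in 191 pairs; at B3LYP-D3(BJ)/def2-TZVP that member stays lower in 182, gives way in none, and the call is too close in 9; this pair was itself counted for the class.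

In the case of one more pair from this class, no correction is applied: the difference at B3LYP-D3(BJ)/def2-SVP is taken over at B3LYP-D3(BJ)/def2-TZVP, and eight times out of ten that misses by 0.5 kcal/mol or less; the ranking is kept in 182 of 191 ranked pairs; a difference changes by 0.2 kcal/mol in the median, a reaction energy on its own shifts by 5.7 kcal/mol: at least twice as much; agreement between the two settings is counted; the accuracy of either level is a separate matter.

This pair: a change of 0.9 kcal/mol in the difference, outside the 0.5 kcal/mol that covers eight pairs in ten; at B3LYP-D3(BJ)/def2-SVP no lower member can be named, while at B3LYP-D3(BJ)/def2-TZVP the pentafluoroethyl member lies lower.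

How often such an estimate holds was counted on some computed cases of the class; for further cases it may hold less often.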